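`CCC/[C:1](=[N:7]\C)[O:6][c:2]1ccccc1>>CCC[C:1]([N:7](C)[c:2]1ccccc1)=[O:6]`

`C/[N:7]=[C:1](\CC#N)[O:6][c:2]1ccccc1>>C[N:7]([C:1](CC#N)=[O:6])[c:2]1ccccc1`

Taken from left to right as drawn, the one reaction is a Chapman rearrangement and so is the other.

The single change between the two structures is the group on C1: a propyl group in the propyl member, a cyanomethyl group in the cyanomethyl member. On the left-hand side of each reaction stands a molecule in which O6 links C1 to the phenyl ring at C2. On the right-hand side stands an amide in which N7 links C1 to that ring at C2, and O6 is the carbonyl oxygen. The bond changes are the same for both members: C2-N7 forms and C2-O6 breaks, while C1-N7 drops to a single bond and O6-C1 rises to a double bond. The changed group stands on C1 on both sides, so it sits directly on an atom whose bonds change. Its attached carbon is two bonds from O6 and from N7, and three bonds from C2 by way of either one. In the propyl member that carbon starts a three-carbon chain. In the cyanomethyl member it is a methylene carbon, which stands between C1 and the cyano group.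

Structures are not part of the comparison: reactants and products are the gas-phase ones in both media; the level B3LYP-D3(BJ)/def2-SVP and electronic energy are common to the four reaction energies; one definition serves both members: right-hand side less left-hand side, taken between the reactant and the product, each at its lowest located minimum; two reaction energies within 1.0 kcal/mol of each other are too close to call; otherwise the more negative one is named as the lower.

Taken in the gas phase, the reaction energy is -21.9 kcal/mol in the propyl member's case and -23.1 kcal/mol in the cyanomethyl member's: the cyanomethyl member is lower in reaction energy by 1.2 kcal/mol.

The propyl member's reaction energy in a conductor-like polarizable continuum model of toluene amounts to -22.4 kcal/mol, the cyanomethyl member's to -23.4 kcal/mol, 1.0 kcal/mol from each other: no lower member is named.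

The cyanomethyl member's reaction energy less the propyl member's equals the energy of an exchange on paper, in which the cyanomethyl member's reaction runs forwards and the propyl member's backwards.

The step from the gas phase to the conductor-like model of toluene changes the reaction energy of the propyl member by -0.5 kcal/mol and that of the cyanomethyl member by -0.3 kcal/mol; the difference was -1.2 kcal/mol and becomes -1.0 kcal/mol: a change of 0.2 kcal/mol.

The count for this class covers 178 pairs built from 132 reactions: a pair's difference changes by a median of 0.2 kcal/mol, against 0.7 kcal/mol for a reaction energy alone, both as sizes; in eight pairs out of ten the change is 0.5 kcal/mol or less; a lower member is named in the gas phase in 67 pairs; in the conductor-like model of toluene that member stays lower in 53, gives way in none, and the call is too close in 14; this pair was itself counted.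

Given a further pair from this class, estimate the difference in the conductor-like model of toluene by the one in the gas phase; eight times out of ten the two lie within 0.5 kcal/mol; the lower member stays the lower in 53 of 67 pairs that can be ranked; one reaction energy alone shifts by 0.7 kcal/mol in the median, at least double the 0.2 kcal/mol of a difference; what is measured is the change of medium, not the error of the continuum model.

For this pair the rule is off by 0.2 kcal/mol, a miss within the 0.5 kcal/mol that covers eight pairs in ten; the cyanomethyl member lies lower in the gas phase, while in the conductor-like model of toluene no lower member can be named.

How often such an estimate holds was counted on some computed cases of the class; for further cases it may hold less often.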